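I start from what is drawn. The reaction is `CC[c:8]1o[cH:5][cH:3][cH:2]1.C1COC([CH:6]=[O:7])O1>>CC[C@@:8]12O[C@@H:5]([CH:3]=[CH:2]1)[O:7][C@H:6]2C1OCCO1`. The ring of `CC[c:8]1[cH:2][cH:3][cH:5]o1` carries an ethyl group on C8, and C8 is one end of a new bond. Its partner `[O:7]=[CH:6]C1OCCO1` is an aldehyde, with C6 as the carbonyl carbon and O7 as its oxygen. A five-membered ring with two oxygens is bonded to C6. Two bonds form: C8-C6 and C5-O7. C6-O7 drops to a single bond. C2-C3 rises to a double bond. C8-C2 and C3-C5 drop to single bonds. C8, C2, C3, C5, O7 and C6 make up a new six-membered ring. Now the other member: `Br[c:8]1[cH:2][cH:3][cH:5]o1`. Bromine stands on C8 where ethyl stood. That is the one change, and it sits directly on a reacting atom.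

The forecaster reasoned that the furan would be the electron-rich partner and the carbonyl the electron-poor one. It reasoned that ethyl would donate density to the ring and ease the attack on C6. The forecaster thought that bromine would pull density out of the ring and leave a weaker diene. It expected the size of bromine to resist the approach of C6 as well. The forecaster concluded that the ethyl member would have the lower barrier, and it guessed a figure for the gap.

Here the level is ωB97M-V/def2-TZVP//B3LYP-D3(BJ)/def2-SVP in the gas phase, energies are told in electronic energy and a barrier is measured from the separated molecules, save where something else is named. On the ordering of the two members, the blind forecast that the ethyl member would have the lower barrier holds: the barrier in electronic energy above the separated molecules at ωB97M-V/def2-TZVP//B3LYP-D3(BJ)/def2-SVP in the gas phase for the bromo member, 20.3 kcal/mol, is higher than that for the ethyl member, 18.0 kcal/mol. The blind forecast of 2.5 kcal/mol for the gap by which the ethyl member would lie below the other, both barriers taken in electronic energy above the separated molecules at ωB97M-V/def2-TZVP//B3LYP-D3(BJ)/def2-SVP in the gas phase, came out 0.2 kcal/mol too large, which counts as a hit. For the swap on C8, I write down that the barrier in electronic energy above the separated molecules at ωB97M-V/def2-TZVP//B3LYP-D3(BJ)/def2-SVP in the gas phase of the bromo member lies 2.3 kcal/mol above that of the ethyl member.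

Next I look at each transition state. The bond orders are of Wiberg's kind, in the IAO basis, at B3LYP-D3(BJ)/def2-SVP. The bond to ask about is C8-C6, with one end on the carbon I changed. At the transition state of the ethyl member, C5-O7 is less advanced than C8-C6. I turn to the bromo member: C8-C6 is further along than C5-O7 at the transition state of the bromo member. How far have the bonds come in each? The two members are about the same in the mean share of their change in bond order that the two forming bonds have made, the share of its change in bond order that C8-C6 has made and the share of its change in bond order that C5-O7 has made, all at the transition state. How evenly do they change? The calculation has a synchronicity of 0.74 at the transition state of the ethyl member and a synchronicity of 0.79 at the transition state of the bromo member. Where on the path do these points sit? The transition state is central in both members.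

Where does the step end? I draw the product `CC[C@@]12C=C[C@@H](O[C@H]1C1OCCO1)O2` for ethyl and `Br[C@@]12C=C[C@@H](O[C@H]1C1OCCO1)O2` for bromo. The reaction energy in electronic energy between the separate, relaxed molecules of the two sides at ωB97M-V/def2-TZVP//B3LYP-D3(BJ)/def2-SVP in the gas phase for the ethyl member, -3.2 kcal/mol, and that for the bromo member, -4.0 kcal/mol, are about the same. For a second reading of the two barriers, the barrier in electronic energy above the separated molecules at B3LYP-D3(BJ)/def2-SVP in the gas phase for the ethyl member, 15.2 kcal/mol, is lower than that for the bromo member, 18.1 kcal/mol.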